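The bonds to be made and broken can be read from `c1n[cH:2][n:7][n:4][cH:1]1.COC(C)(C)[C:5]#[CH:3]>>COC(C)(C)[c:5]1[cH:1]cn[cH:2][cH:3]1.[N:4]#[N:7]`: C1-C5 and C2-C3 form, while C1-N4 and N7-C2 break. The six-membered ring of `c1[cH:1][n:4][n:7][cH:2]n1` holds N4 and N7 side by side, with C1 bonded to N4 and C2 bonded to N7. The partner `[CH:3]#[C:5]C(C)(C)OC` brings the triple bond C5-C3; C3 carries a hydrogen, and C5 carries a carbon that holds a methoxy group and two methyl groups. In the six-membered ring of `COC(C)(C)[c:5]1[cH:1]cn[cH:2][cH:3]1`, C5 and C3 stand where N4 and N7 stood, and the ring keeps one nitrogen. N4 and N7 stay bonded to each other and depart as `N#N`. As drawn, from left to right, this step is a Diels-Alder reaction of a triazine or pyridazine with an alkyne in which dinitrogen leaves in the same kinetic step. From the saddle point the path followed at this level leads down to the aromatic ring and dinitrogen; at the bicyclic adduct's geometry, far below the saddle point, it crosses a nearly flat shelf, falling only a little, without stopping at a minimum: on this path cycloaddition and loss of dinitrogen are one step.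

The saddle point and the minima on both sides were optimised at B3LYP-D3(BJ)/def2-SVP in the gas phase; each other level named here is a single point on those geometries. How high is this saddle point, and how far does the number differ from level to level? What energy separates the two sides of the step?

For what follows, energies are given in electronic energy at B3LYP-D3(BJ)/def2-SVP in the gas phase and a barrier is counted from the separated molecules, unless something else is named. The geometry's own level gives a 16.2 kcal/mol barrier above the separated molecules, in electronic energy at B3LYP-D3(BJ)/def2-SVP in the gas phase. A first single point yields a 26.4 kcal/mol barrier above the separated molecules, in electronic energy at B3LYP/def2-SVP//B3LYP-D3(BJ)/def2-SVP in the gas phase. A second functional on the same basis set gives a 19.3 kcal/mol barrier above the separated molecules, in electronic energy at ωB97X-D/def2-SVP//B3LYP-D3(BJ)/def2-SVP in the gas phase. That functional on a second basis set yields a 23.2 kcal/mol barrier above the separated molecules, in electronic energy at ωB97X-D/def2-TZVP//B3LYP-D3(BJ)/def2-SVP in the gas phase.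

Now the two ends of the step. The geometry's own level gives a reaction energy of -100.9 kcal/mol between the separate, relaxed molecules of the two sides, in electronic energy at B3LYP-D3(BJ)/def2-SVP in the gas phase. The first single point yields a reaction energy of -96.3 kcal/mol between the separate, relaxed molecules of the two sides, in electronic energy at B3LYP/def2-SVP//B3LYP-D3(BJ)/def2-SVP in the gas phase. The second functional gives a reaction energy of -103.3 kcal/mol between the separate, relaxed molecules of the two sides, in electronic energy at ωB97X-D/def2-SVP//B3LYP-D3(BJ)/def2-SVP in the gas phase. On the second basis set, the calculation has a reaction energy of -101.7 kcal/mol between the separate, relaxed molecules of the two sides, in electronic energy at ωB97X-D/def2-TZVP//B3LYP-D3(BJ)/def2-SVP in the gas phase.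

Each single-point barrier can now be set against the barrier at the geometry's own level. For the first single point, from B3LYP-D3(BJ)/def2-SVP to B3LYP/def2-SVP//B3LYP-D3(BJ)/def2-SVP the barrier, counted from the separated molecules, rises by 10.2 kcal/mol; both barriers are in electronic energy in the gas phase. For the second functional, from B3LYP-D3(BJ)/def2-SVP to ωB97X-D/def2-SVP//B3LYP-D3(BJ)/def2-SVP the barrier, counted from the separated molecules, rises by 3.1 kcal/mol; both barriers are in electronic energy in the gas phase. With the second basis set, from B3LYP-D3(BJ)/def2-SVP to ωB97X-D/def2-TZVP//B3LYP-D3(BJ)/def2-SVP the barrier, counted from the separated molecules, rises by 7.0 kcal/mol; both barriers are in electronic energy in the gas phase.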